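`[H]/N=[C:9](\[C:8]#N)[C:3](=C)[CH:4]=O`

The ring of atoms in which the bonds change, four atoms at the saddle point, C3, C4, C8 and C9, belongs to the reaction `[H]/N=[C:9](\[C:8]#N)[C:3](=C)[CH:4]=O>>C=[C:3]=[C:9]=N.N#[C:8][CH:4]=O`. What changes in this step is this: a carbon-carbon bond forms, two carbon-carbon bonds break and a carbon-carbon single bond becomes a double bond; the class of this step holds steps that start from one molecule, taken from two public data sets and computed anew, that share one pattern of such changes with it. In the steps of one class the same bonds change and the same ones share an atom; the members have at most 10 non-hydrogen atoms. The reactant is a single acyclic molecule of eight non-hydrogen atoms: five carbons, two nitrogens and one oxygen. As drawn, C9 carries a double bond to the imine nitrogen, which bears one hydrogen, a single bond to C8, the carbon of the cyano group, and a single bond to C3. C3 bears a methylene end through a double bond and is joined by a single bond to C4, the aldehyde carbon, which holds one hydrogen and a double bond to oxygen. Two bonds break, C9-C8 and C3-C4; C4-C8 forms, and C9-C3 rises to a double bond. Two molecules result. In `C=[C:3]=[C:9]=N`, C3 bears double bonds to the methylene carbon and to C9, and C9 bears double bonds to C3 and to the imine nitrogen, a chain of cumulated double bonds. In `N#[C:8][CH:4]=O`, the aldehyde carbon C4 now bears the cyano group through C8. One level throughout, B3LYP-D3(BJ)/def2-SVP, geometries and harmonic frequencies included; 298.15 K, an ideal gas at 1 atm; in this class one molecule passes through the saddle point; each barrier is taken from the minimum at the reactant end of the path. A Gibbs free energy of activation adds to the electronic barrier the changes in zero-point energy, thermal enthalpy and, times minus the temperature, entropy. In free energy the barrier of this step reads 68.9 kcal/mol, in electronic energy 73.1 kcal/mol: they differ by the correction, -4.2 kcal/mol. Taken alone the entropy term amounts to -0.9 kcal/mol; with one molecule, translation is kept and rotation nearly so, and what changes is vibration. 406 of this class's steps give a median correction of -2.1 kcal/mol; their middle four fifths span -3.5 kcal/mol to -1.0 kcal/mol; the step told here lies under that range. For a further step of the class: its electronic barrier less 2.1 kcal/mol, margin 1.4 kcal/mol: enough in at least four of five counted steps. On this step the rule predicts 71.0 kcal/mol, the calculation finds 68.9 kcal/mol, 2.1 kcal/mol away, outside the margin.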